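What can be read off the drawing before any number is asked for? The reactant `[H]/N=[C:9](\O[C:7](C)=[CH2:1])[NH2:4]` has C9 at its centre. C9 carries an imino nitrogen by a double bond, the amino nitrogen N4, and an ether oxygen. That oxygen is bonded to C7, and C7 carries a methyl group and a double bond to the methylene carbon C1. In the labelling of the second channel, `[H]/N=[C:9](\[O:8][C:7](=C)C)[NH2:4]`, the ether oxygen is O8.

Which bonds does each channel change? In channel 1, C9-C7 forms, N4-C1 forms and C9-N4 breaks, and C7-C1 drops to a single bond. The product `[H]/N=[C:9]1\O[C@@:7]1(C)[CH2:1][NH2:4]` is one molecule with a three-membered ring of two carbons and the oxygen, an imine standing outside the ring, and an aminomethyl group on the ring carbon that bears the methyl group. In channel 2, C7-N4 forms, while C7-O8 breaks and C9-N4 breaks. C9-O8 rises to a double bond. The products are two molecules, `C=C(C)N` and `N=C=O`. In each channel the reacting atoms form a ring of four atoms at the transition state.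

What would one say from the structures alone? The forecaster reasoned that channel 2 would be a compact motion giving two closed-shell, stable fragments. It reasoned that the new carbon-oxygen double bond and the conjugation of the nitrogen lone pair with the alkene should help. For channel 1 the forecaster pictured a small ring closing while the nitrogen shifts to the methylene carbon, and it thought that the product would be a poor one. The forecaster expected that channel 2 would have the lower barrier, with a clear gap between the two.

Before any energy can be weighed, its convention has to be known: barriers are counted from the reactant as the data set optimised it on its own; unless something else is named they are given in electronic energy, in the gas phase, at B3LYP-D3/TZVP. The energies are the RGD1 data set's own, at B3LYP-D3/TZVP; the set assigned each saddle point to its reaction with a trained classifier and reports no path followed from any of them at a DFT level; bond orders and charges are ours, at B3LYP-D3(BJ)/def2-SVP on the data set's geometries. On which of the two lies below: the blind forecast that channel 2 would have the lower barrier holds: the barrier in electronic energy at B3LYP-D3/TZVP in the gas phase (above the reactant as the data set optimised it on its own) on channel 1, 84.0 kcal/mol, is higher than that on channel 2, 56.4 kcal/mol. As for the size of the separation, the blind forecast of 20.0 kcal/mol for the gap by which channel 2 would lie below the other, both barriers taken in electronic energy at B3LYP-D3/TZVP in the gas phase (above the reactant as the data set optimised it on its own), came out 7.6 kcal/mol too small.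

What may be said of the outcome? For the two channels told, the barrier in electronic energy at B3LYP-D3/TZVP in the gas phase (above the reactant as the data set optimised it on its own) of channel 2 lies 27.6 kcal/mol below that of channel 1. No winner is named among these channels: the data set holds further channels from this reactant that are not told here.

Do the two product sides differ as well? The calculation finds that the reaction energy in electronic energy at B3LYP-D3/TZVP in the gas phase (between the molecules of the two sides, each as the data set optimised it on its own) on channel 1, 24.1 kcal/mol, is higher than that on channel 2, -4.5 kcal/mol.

How far has each bond come at the saddle point? That needs a measure: the charges are IAO charges and the bond orders are of Wiberg's kind, in the IAO basis, at B3LYP-D3(BJ)/def2-SVP on the data set's geometries. In channel 1, C9-C7 stands at 46% of its change in bond order at the transition state of channel 1, N4-C1 stands at 58% of its change in bond order, and C9-N4 stands at 28% of its change in bond order. For the nitrogen's two bonds there, N4-C1 is further along than C9-N4 at the transition state of channel 1. In channel 2, C7-N4 stands at 45% of its change in bond order at the transition state of channel 2, C7-O8 stands at 51% of its change in bond order, and C9-N4 stands at 23% of its change in bond order. Of the two breaking bonds, C7-O8 is further along than C9-N4 at the transition state of channel 2.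

One bond is common to both channels, C9-N4. Does it set the saddle points apart? In the computed bond orders, the share of its change in bond order that C9-N4 has made at the transition state of channel 1, 28%, and that at the transition state of channel 2, 23%, are about the same. And where does each saddle point stand between its two sides? By the same measure, the transition state is central in both channels.

What do the charges on the shared atoms show? Channel 1 has 0.41 e on C9 at the transition state of channel 1 and -0.35 e on N4. Channel 2 has 0.42 e on C9 at the transition state of channel 2 and -0.37 e on N4. The carbon that bears the methyl group remains: the optimised structures carry 0.03 e on C7 at the transition state of channel 1 and 0.26 e on C7 at the transition state of channel 2.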